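I start with the drawing. The reactant is `N[c:7]1o[cH:4][c:8](N)[cH:3]1`, one ring of five atoms: an oxygen and four carbons. C7 and C4 both sit next to the ring oxygen. C7 bears an amino group, C4 a hydrogen. C8 bears the other amino group, and C3 lies between C7 and C8.

Now the product, `N[C@@:7]12O[C@@H:4]1[C:8](N)=[CH:3]2`. C7 and C4 are joined there. They keep their oxygen, so a ring of three atoms closes on one side. On the other side C7, C4, C8 and C3 make a ring of four carbons. I go through the bonds one by one. C7-C4 forms. C7-C3 drops to a single bond. C8-C3 rises to a double bond. C8-C4 drops to a single bond. One bond forms and nothing breaks. That is the whole event as drawn: `N[c:7]1o[cH:4][c:8](N)[cH:3]1>>N[C@@:7]12O[C@@H:4]1[C:8](N)=[CH:3]2`.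

How high is the barrier for this? I have nothing for the case yet, and I look for relatives to lean on. What makes them relatives, and how many are there?

What makes these reactions one class: C7-C4 forms, and C7-C3 and C8-C3 and C8-C4 change their bond order; one reactant molecule; the RGD1 data set, computed anew at B3LYP-D3(BJ)/def2-SVP. Nothing else is shared by rule. The numbers of the class are counted over the 39 reactions of this class from the RGD1 data set that we have computed anew, each with a path of our own that joins its two ends.

Energies come next, and I fix the convention once: the level is ωB97M-V/def2-TZVP//B3LYP-D3(BJ)/def2-SVP in the gas phase and the energies are given in electronic energy, unless something else is named; a barrier is counted from the minimum at the reactant end of the path.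

How close does such a card come for its own members? The test over the members yields a mean absolute error of 5.7 kcal/mol for the card's own estimate of the barrier in electronic energy (the median of the other members), each member left out in turn. As a count, for 23% of the members the left-out estimate lies within two kcal/mol of the calculated barrier. I keep both numbers in mind and go on.

Where does the class sit? Its anchor is a median barrier of the class of 86.2 kcal/mol in electronic energy above the minimum at the reactant end of the path. Toward the upper end stands a 90th-percentile barrier of the class of 91.3 kcal/mol. For the energy between the ends the card has a median reaction energy of the class of 57.2 kcal/mol in electronic energy.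

Now to my own reaction. What does the card say for it, and how did that turn out? Here the class card's estimate of 86.3 kcal/mol for the barrier in electronic energy above the minimum at the reactant end of the path at ωB97M-V/def2-TZVP//B3LYP-D3(BJ)/def2-SVP in the gas phase, made without this reaction, came out 11.2 kcal/mol too high.

The calculation for this reaction itself finds a barrier of 75.1 kcal/mol in electronic energy above the minimum at the reactant end of the path at ωB97M-V/def2-TZVP//B3LYP-D3(BJ)/def2-SVP in the gas phase. Across the path it arrives at a reaction energy of 57.9 kcal/mol in electronic energy between the minima at the two ends of the path at ωB97M-V/def2-TZVP//B3LYP-D3(BJ)/def2-SVP in the gas phase. On the position along the path, the saddle point is central.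

The lengths remain. How close have C7 and C4 come at the top? The card holds a median C7-C4 length of 1.86 Å at the transition states of the class and a 90th-percentile C7-C4 length of 1.94 Å. The optimised saddle point of this reaction has C7-C4 at 1.81 Å at the transition state. For that bond, the class card's estimate of 1.86 Å for C7-C4 at the transition state, made without this reaction, came out 0.05 Å too long.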